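On the left of `N#Cc1cccc(/[CH:3]=[CH:1]/[CH2:9][O:2][C:8](C(Cl)(Cl)Cl)=[NH:5])c1>>N#Cc1cccc([C@H:3]([CH:1]=[CH2:9])[NH:5][C:8](C(Cl)(Cl)Cl)=[O:2])c1`, an aryl ring with a cyano group at its meta position sits on C3, which is doubly bonded to C1. C1 is joined to the methylene carbon C9, and C9 is bonded to O2. C8 stands between O2 and N5 and carries a trichloromethyl group. N5-C3 forms and O2-C9 breaks. C8-O2 rises to a double bond and N5-C8 drops to a single bond. C9-C1 rises to a double bond and C1-C3 drops to a single bond. As drawn, from left to right, this step is a [3,3]-sigmatropic rearrangement of an allylic imidate to an amide (the Overman type). The reacting atoms form a ring of six atoms at the transition state, in a chair.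

From the structures, the trichloromethyl group would polarize the carbon-oxygen bond toward cleavage and so lower the barrier. The aryl ring on C3 should stabilize partial positive charge at that carbon. The forecaster expected the cyano group to blunt this effect and raise the barrier slightly. The forecaster concluded that the two stabilizing effects should place the barrier at the lower edge of its range. The forecaster argued that the new terminal alkene would cost some conjugation. It reasoned that converting an imidate into an amide would more than repay that cost. It expected the step to run downhill.

To put numbers on this, unless something else is named, an energy here is an electronic energy at ωB97M-V/def2-TZVP on geometries from B3LYP-D3(BJ)/def2-SVP in the gas phase, and a barrier is counted from the reactant at its lowest located minimum. The calculation finds a barrier in electronic energy above the reactant at its lowest located minimum at ωB97M-V/def2-TZVP//B3LYP-D3(BJ)/def2-SVP in the gas phase that comes to 35.9 kcal/mol. The blind forecast of 27.0 kcal/mol for the barrier in electronic energy above the reactant at its lowest located minimum at ωB97M-V/def2-TZVP//B3LYP-D3(BJ)/def2-SVP in the gas phase came out 8.9 kcal/mol too low.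

The minimum at the reactant end of the path offers a second starting point, and from it the count yields a barrier in electronic energy above the minimum at the reactant end of the path at ωB97M-V/def2-TZVP//B3LYP-D3(BJ)/def2-SVP in the gas phase that comes to 35.5 kcal/mol.

Turning to the level of theory, keeping the structures of the saddle point and of the minima on both sides as B3LYP-D3(BJ)/def2-SVP gave them, the barrier in electronic energy above the reactant at its lowest located minimum in the gas phase is 30.5 kcal/mol at B3LYP-D3(BJ)/def2-SVP, 28.8 kcal/mol at B3LYP-D3(BJ)/def2-TZVP, 38.8 kcal/mol at M06-2X/6-31G(d), 36.4 kcal/mol at ωB97X-D/def2-TZVP and 35.9 kcal/mol at ωB97M-V/def2-TZVP. Set against the geometry's own level, in electronic energy in the gas phase, the change from B3LYP-D3(BJ)/def2-SVP to B3LYP-D3(BJ)/def2-TZVP//B3LYP-D3(BJ)/def2-SVP lowers the barrier, counted from the reactant at its lowest located minimum, by 1.7 kcal/mol. For the second comparison, in electronic energy in the gas phase, the change from B3LYP-D3(BJ)/def2-SVP to ωB97X-D/def2-TZVP//B3LYP-D3(BJ)/def2-SVP raises the barrier, counted from the reactant at its lowest located minimum, by 5.9 kcal/mol. For the third, in electronic energy in the gas phase, the change from B3LYP-D3(BJ)/def2-SVP to M06-2X/6-31G(d)//B3LYP-D3(BJ)/def2-SVP raises the barrier, counted from the reactant at its lowest located minimum, by 8.3 kcal/mol.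

The continuum media come next. Going from the gas phase to a conductor-like polarizable continuum model of acetonitrile at B3LYP-D3(BJ)/def2-SVP, in electronic energy, lowers the barrier, counted from the reactant at its lowest located minimum, by 2.5 kcal/mol. With the other model of acetonitrile, going from the gas phase to the SMD (solvation model based on density) continuum model of acetonitrile at B3LYP-D3(BJ)/def2-SVP, in electronic energy, lowers the barrier, counted from the reactant at its lowest located minimum, by 2.3 kcal/mol. For toluene, going from the gas phase to a conductor-like polarizable continuum model of toluene at B3LYP-D3(BJ)/def2-SVP, in electronic energy, lowers the barrier, counted from the reactant at its lowest located minimum, by 1.3 kcal/mol. With the other model of toluene, going from the gas phase to the SMD (solvation model based on density) continuum model of toluene at B3LYP-D3(BJ)/def2-SVP, in electronic energy, moves the barrier, counted from the reactant at its lowest located minimum, by 0.8 kcal/mol, which counts as about the same.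

What remains is where the step leads. The step has a reaction energy in electronic energy between the minima at the two ends of the path at ωB97M-V/def2-TZVP//B3LYP-D3(BJ)/def2-SVP in the gas phase that comes to -12.4 kcal/mol. The geometry's own level yields a reaction energy in electronic energy between the minima at the two ends of the path at B3LYP-D3(BJ)/def2-SVP in the gas phase that comes to -12.7 kcal/mol. The other count yields a reaction energy in electronic energy between the separate, relaxed molecules of the two sides at ωB97M-V/def2-TZVP//B3LYP-D3(BJ)/def2-SVP in the gas phase that comes to -14.4 kcal/mol. The blind forecast of -17.0 kcal/mol for the reaction energy in electronic energy between the separate, relaxed molecules of the two sides at ωB97M-V/def2-TZVP//B3LYP-D3(BJ)/def2-SVP in the gas phase came out 2.6 kcal/mol too low.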